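A: `c1(c(cc(cc1Cl)Cl)Cl)-n1c2nc([n:3][c:6]([c:8]2c(n1)SC)-[c:5]1[c:2](ccc[cH:7]1)[C:4]([F:1])(F)F)C`, molecule A. Begin at the methyl group on sulfur. That sulfur sits on a pyrazole ring, and a ring nitrogen of the pyrazole carries a trichlorophenyl ring. Walk on into the fused pyrimidine ring, past its methyl group, and you reach C6, which is bonded to C5 of a phenyl ring. C5-C6 is the moving part. Of the four atoms beside the axis of molecule A, C2 bears a trifluoromethyl group, C7 bears a hydrogen, C8 belongs to a fused ring and N3 is bare.

B: In each the step is a turn about the bond that joins two aromatic rings, through the flat form. In the flat form of molecule A C2 lines up with N3, and C7 with C8. The twist about C5-C6 of molecule A moves from about 65° through 1° at the top of the barrier to about 65°. On the edge where C2 of molecule A faces N3, the closest contact at the top of the barrier is F1···N3 at 2.64 Å. A turn about C2-C4 of molecule A comes with the motion.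

A: Both energies and geometries are those of OrbMol v2 (a neural network potential). Now the second drawing, `c1c2[c:14]([c:16](-[n:9]3[c:15](C(F)(F)F)nn[c:12]3[S:13]CC(=O)Nc3c(cc(S(N)(=O)=O)cc3)Cl)[cH:11]c1)cccc2`, molecule B. Begin at the sulfonamide group on the chlorophenyl ring. The amide nitrogen on that ring leads through a carbonyl carbon and a methylene group to S13. From S13 the path enters a triazole ring at C12, and N9 of that ring is bonded to C16 of a naphthalene unit. N9-C16 is the moving part.

B: Around N9-C16 of molecule B, C14 belongs to a fused ring, C11 bears a hydrogen, C12 bears a sulfur substituent and C15 bears a trifluoromethyl group. At the top of the barrier C12 of molecule B faces C11 and C15 faces C14. The angle between the two ring planes of molecule B is about 85° in the starting form, 11° at the top of the barrier and about 85° in the final form. At the top of the barrier, where C12 of molecule B meets C11, S13···H11 is down to 2.19 Å.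

A: The last drawing is `c1c(cc(c(-n2n[n:18][c:22]3[c:19]([n:17]c(C)nc32)-[c:24]2[c:25](ccc[cH:21]2)[C:23](F)(F)F)c1C)C)C`, molecule C. Set out from the trimethylphenyl ring, which is bonded to a nitrogen of a triazole ring. The triazole is fused to a pyrimidine ring with a methyl group, and C19 of the pyrimidine is bonded to C24 of a phenyl ring. C19-C24 is the moving part.

B: Of the four atoms beside the axis of molecule C, C25 bears a trifluoromethyl group, C21 bears a hydrogen, C22 belongs to a fused ring and N17 is bare. Going through the plane brings C22 of molecule C past C21 and N17 past C25. The angle between the two ring planes of molecule C goes from about 50° in the starting form to 0° at the top of the barrier and to about 50° in the final form. Where C22 of molecule C passes C21, N18···H21 closes to 2.13 Å at the top of the barrier. A turn about C25-C23 of molecule C comes with the motion. How do the barriers rank?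

A: The potential aims to copy ωB97M-V/def2-TZVPD. Take the numbers one drawing at a time. The scale is gas-phase electronic energy, from the starting minimum. The computation shows a saddle point 12.5 kcal/mol above the start for molecule A. Beside it stand a climb of 35.5 kcal/mol to the saddle point for molecule B and a saddle point 3.0 kcal/mol above the start for molecule C. One starting conformer of each molecule was followed.

B: How do the two ends of each step compare?

A: The end minus the start of molecule A is 0.1 kcal/mol, too little to call one the lower. The step of molecule B ends 1.0 kcal/mol above its start. End minus start of molecule C comes to 0.0 kcal/mol, and the two count as level.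

B: Each molecule has one located saddle point here, and more may exist. Now the order.

A: Ranked by rising barrier: molecule C, molecule A, molecule B.

B: Read that list with the drawings beside it. These are different molecules, so a gap in barrier need not come from the axis alone.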